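`COC[N:4]=[N+:9]=[N-:8].CC(=O)[C:7](C)=[CH2:2]`

The bonds to be made are N4-C7 and N8-C2, in the reaction `COC[N:4]=[N+:9]=[N-:8].CC(=O)[C:7](C)=[CH2:2]>>COC[N:4]1[N:9]=[N:8][CH2:2][C@:7]1(C)C(C)=O`. No bond is drawn as broken; N4-N9 and C7-C2 each drop to a single bond. The step drawn here, read from left to right, is a 1,3-dipolar cycloaddition of an azide to an alkene.

On the left stand the two partners. In the azide `COC[N:4]=[N+:9]=[N-:8]`, N4 carries the methoxymethyl group and is joined to the middle nitrogen N9, which bears the formal positive charge; N8 is the terminal nitrogen and bears the formal negative charge. In the alkene `[CH2:2]=[C:7](C)C(C)=O`, C2 is a methylene end, and C7 carries a methyl group and an acetyl group. Each new bond joins one end of the azide chain to one end of the carbon-carbon double bond: N4 is joined to the substituted carbon C7, and N8 to C2.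

The drawn product `COC[N:4]1[N:9]=[N:8][CH2:2][C@:7]1(C)C(C)=O` holds a ring of five atoms. Around that ring run N4, N9, N8, C2 and C7, and C7 now bears N4, C2, the methyl group and the acetyl group.

For the numbers on the path, here the level is B3LYP-D3(BJ)/def2-SVP in the gas phase, energies are told in electronic energy and a barrier is measured from the complex of the two partners, save where something else is named. Also, by bond order is meant the Wiberg bond order in the IAO basis. The atoms to watch along the path are N4 and C7 on one side, N8 and C2 on the other. Once 26% of the stretch of the path in which the bonds change lies behind, the electronic energy at B3LYP-D3(BJ)/def2-SVP in the gas phase has come to 15.6 kcal/mol above the complex of the two partners; N4-C7 measures 2.35 Å (bond order 0.12), N8-C2 measures 2.32 Å (0.18).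

Where does the transition state lie? The transition state is reached at 46% of the stretch of the path in which the bonds change. At that saddle point the reacting atoms form a ring of five atoms, and the shape is s-trans: the non-reacting carbonyl group on C7 has its oxygen on the side of its bond to C7 away from the double bond C7-C2.

Is this transition state early or late? Early or late is judged here by the bond orders: on average the two forming bonds have come 36% of their way at the transition state (early under 40%, late over 60%), which makes it early; the place on the way, in per cent of the stretch, is a second measure.

How high is the barrier? The computed answer is a barrier of 18.8 kcal/mol at B3LYP-D3(BJ)/def2-SVP in the gas phase, in electronic energy, above the complex of the two partners, beside a barrier of 23.6 kcal/mol at ωB97M-V/def2-TZVP//B3LYP-D3(BJ)/def2-SVP in the gas phase, in electronic energy, above the complex of the two partners. The path has a single stage.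

Where do N4-C7 and N8-C2 stand on the far side of the saddle point? Once 77% of the stretch of the path in which the bonds change lies behind, the electronic energy at B3LYP-D3(BJ)/def2-SVP in the gas phase has come to 6.9 kcal/mol above the complex of the two partners; N4-C7 measures 1.90 Å (bond order 0.62), N8-C2 measures 1.65 Å (0.85). At 77% of that stretch the path is not yet at its end: the energy there lies 22.9 kcal/mol above the minimum at the product end of the path. The step has a -16.0 kcal/mol reaction energy at B3LYP-D3(BJ)/def2-SVP in the gas phase, in electronic energy, between the minima at the two ends of the path.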